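`CC/[N:8]=[N+:4](/C)[O-:3].[CH:2]#[CH:1]`

N8 carries an ethyl group. N4 carries a methyl group and the formal positive charge, and O3 carries the formal negative charge. The partner `[CH:2]#[CH:1]` bears one hydrogen on each of C1 and C2. Two bonds must form: N8-C2 and O3-C1. N8-N4 drops to a single bond. C2-C1 drops from triple to double. The product `CC[N:8]1[CH:2]=[CH:1][O:3][N:4]1C` is a ring of five atoms.

How hard should this be? The forecaster reasoned that this dipole would be a reluctant one. It thought the oxygen charge was spread over N8, N4 and O3. The forecaster judged the nitrogen-nitrogen pi bond to be strong. The ethyl and methyl groups would do little to activate the dipole. The forecaster argued that acetylene would bring no polarizing substituent, so that the frontier orbitals would match poorly on both sides. A barrier above those of common nitrone cycloadditions was expected.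

For the balance, the forecaster reasoned that two new sigma bonds would be paid for with one pi bond of the triple bond, the nitrogen-nitrogen pi bond and the delocalization in the dipole. It expected the ring's nitrogen-nitrogen and nitrogen-oxygen single bonds to be weak. The forecaster reasoned that the high-energy triple bond would still make the reaction downhill, but that the gain would be less than for a nitrone.

Now the climb. What follows is electronic energy at ωB97M-V/def2-TZVP on geometries from B3LYP-D3(BJ)/def2-SVP in the gas phase wherever nothing else is named, with each barrier counted from the separated molecules. The saddle point comes with a 26.0 kcal/mol barrier in electronic energy above the separated molecules at ωB97M-V/def2-TZVP//B3LYP-D3(BJ)/def2-SVP in the gas phase. The blind forecast of 27.0 kcal/mol for the barrier in electronic energy above the separated molecules at ωB97M-V/def2-TZVP//B3LYP-D3(BJ)/def2-SVP in the gas phase came out 1.0 kcal/mol too high, which counts as a hit. Across the saddle point lies the ring, with a reaction energy of -34.5 kcal/mol in electronic energy between the separate, relaxed molecules of the two sides at ωB97M-V/def2-TZVP//B3LYP-D3(BJ)/def2-SVP in the gas phase. As to the balance of the two sides, the blind forecast of -25.0 kcal/mol for the reaction energy in electronic energy between the separate, relaxed molecules of the two sides at ωB97M-V/def2-TZVP//B3LYP-D3(BJ)/def2-SVP in the gas phase came out 9.5 kcal/mol too high.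

Where do I start the count? The two partners offer a second starting point. From there I get a 29.7 kcal/mol barrier in electronic energy above the complex of the two partners at ωB97M-V/def2-TZVP//B3LYP-D3(BJ)/def2-SVP in the gas phase. Counted from the complex of the two partners the barrier in electronic energy at B3LYP-D3(BJ)/def2-SVP in the gas phase is 4.9 kcal/mol higher than counted from the separated molecules. The depth of the complex is no sharp number here: in a double-zeta basis close partners borrow each other's basis functions, and that lowers both the complex and the transition state by a few kcal/mol against the separated molecules.

Next I keep the geometries and change the method. On the geometries optimised at B3LYP-D3(BJ)/def2-SVP, the saddle point's and those of the minima on both sides, the barrier in electronic energy above the separated molecules in the gas phase comes to 21.0 kcal/mol at B3LYP-D3(BJ)/def2-SVP, 25.0 kcal/mol at B3LYP/6-31G(d), 25.2 kcal/mol at B3LYP-D3(BJ)/def2-TZVP, 24.5 kcal/mol at ωB97X-D/def2-SVP and 26.0 kcal/mol at ωB97M-V/def2-TZVP. I take the shifts one at a time. Going from B3LYP-D3(BJ)/def2-SVP to B3LYP/6-31G(d)//B3LYP-D3(BJ)/def2-SVP, in electronic energy in the gas phase, raises the barrier, counted from the separated molecules, by 3.9 kcal/mol. Going from B3LYP-D3(BJ)/def2-SVP to B3LYP-D3(BJ)/def2-TZVP//B3LYP-D3(BJ)/def2-SVP, in electronic energy in the gas phase, raises the barrier, counted from the separated molecules, by 4.2 kcal/mol. Going from B3LYP-D3(BJ)/def2-SVP to ωB97X-D/def2-SVP//B3LYP-D3(BJ)/def2-SVP, in electronic energy in the gas phase, raises the barrier, counted from the separated molecules, by 3.4 kcal/mol.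

Last I change the surroundings. Going from the gas phase to a conductor-like polarizable continuum model of acetonitrile at B3LYP-D3(BJ)/def2-SVP, in electronic energy, raises the barrier, counted from the separated molecules, by 3.5 kcal/mol, and going from the gas phase to the SMD (solvation model based on density) continuum model of acetonitrile at B3LYP-D3(BJ)/def2-SVP, in electronic energy, raises the barrier, counted from the separated molecules, by 2.3 kcal/mol. Two more shifts remain. Going from the gas phase to a conductor-like polarizable continuum model of toluene at B3LYP-D3(BJ)/def2-SVP, in electronic energy, raises the barrier, counted from the separated molecules, by 2.0 kcal/mol, and going from the gas phase to the SMD (solvation model based on density) continuum model of toluene at B3LYP-D3(BJ)/def2-SVP, in electronic energy, moves the barrier, counted from the separated molecules, by 0.7 kcal/mol, which counts as about the same.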